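The groups on and next to the reacting atoms can be read directly from the two structures. In `CC(=O)[C:4]#[N+:2][O-:8]`, C4 carries an acetyl group, attached through its carbonyl carbon, and is triply bonded to N2 on its other side. N2 bears a formal positive charge and is bonded to O8, a terminal oxygen with a formal negative charge. In `O=[N+]([O-])/[CH:9]=[CH:3]/C(F)(F)F`, C9 and C3 are joined by a double bond, and each of these carbons carries one hydrogen. A nitro group stands on C9, attached through its nitrogen, and a trifluoromethyl group stands on C3; these two groups are drawn trans across the double bond.

The reaction as drawn is `CC(=O)[C:4]#[N+:2][O-:8].O=[N+]([O-])/[CH:9]=[CH:3]/C(F)(F)F>>CC(=O)[C:4]1=[N:2][O:8][C@@H:3](C(F)(F)F)[C@@H:9]1[N+](=O)[O-]`. A new bond C4-C9 forms between the carbon bearing the acetyl group and the carbon bearing the nitro group. A new bond O8-C3 forms between the terminal oxygen and the carbon bearing the trifluoromethyl group. In the same step, C4-N2 drops to a double bond and C9-C3 drops to a single bond. The formal charges on N2 and O8 are absent from the drawn product.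

That product, `CC(=O)[C:4]1=[N:2][O:8][C@@H:3](C(F)(F)F)[C@@H:9]1[N+](=O)[O-]`, contains a five-membered ring of one oxygen, one nitrogen and three carbons, running C4, N2, O8, C3, C9 and back to C4. The acetyl group stays on C4, now a ring carbon. The nitro group stays on C9, the ring neighbour of C4. The trifluoromethyl group stays on C3, the ring neighbour of O8. C3 and C9 each keep one hydrogen and are drawn as stereocentres.

For this reaction's class there is a card, counted over 37 reactions that we computed ourselves; as drawn, each is a 1,3-dipolar cycloaddition of a nitrile oxide to an alkene, and each has a path that joins its two ends; all of them pair a nitrile oxide with an (E)-1,2-disubstituted alkene, and have 13 to 16 non-hydrogen atoms in all. Energies are electronic energies at ωB97M-V/def2-TZVP//B3LYP-D3(BJ)/def2-SVP in the gas phase; a barrier counts from the separated molecules. On the card the middle eight tenths of the barriers run from 8.7 kcal/mol to 14.1 kcal/mol, around a median of 11.5 kcal/mol. With each member left out in turn, the median of the others misses its barrier by 1.8 kcal/mol on the mean and comes within two kcal/mol for 65% of them. The card's estimate for this reaction, made without it, comes to 11.5 kcal/mol. The calculation gives a barrier of 9.8 kcal/mol. Against the card's middle eight tenths this barrier lies inside the span. The estimate came out 1.7 kcal/mol too high, a miss about as large as the card's mean error of 1.8 kcal/mol. At the saddle point, for C4-C9 eight of ten of the card's reactions have 2.10 Å to 2.23 Å, the card estimates 2.18 Å, and the calculation gives 2.21 Å; for O8-C3 eight of ten of the card's reactions have 2.22 Å to 2.42 Å, the card estimates 2.31 Å, and the calculation gives 2.17 Å. As judged by how far its bonds have changed, the saddle point is early.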